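In `N#CC[C@H:1]1[CH2:3][O:7][C:9]1=O`, C1 carries a cyanomethyl side chain and one hydrogen, and it is the one stereocentre of the molecule. On one side of it stands C3, a plain methylene with two hydrogens, bonded to the ring oxygen O7. On the other side stands C9, the carbonyl carbon, which holds its exocyclic oxygen and is also bonded to O7. The reactant is a lactone with four atoms in its ring: three carbons and one oxygen. The cyano group hangs one methylene away from the ring and stands outside the labelled atoms.

The step as drawn is `N#CC[C@H:1]1[CH2:3][O:7][C:9]1=O>>N#CC[CH:1]=[CH2:3].O=[C:9]=[O:7]`. Read across the arrow, one molecule goes in and two come out, with nothing added. Walk around the ring and pick out the two ring bonds that share no atom: C1-C9 breaks and C3-O7 breaks. That leaves C1-C3 and O7-C9, and each rises to a double bond. One fragment is the alkene `[CH2:3]=[CH:1]CC#N`, built from C1 and C3, with the side chain still on C1 and the cyano group untouched at its end. The stereocentre at C1 is gone in this product. The other fragment is carbon dioxide, `O=[C:9]=[O:7]`, made of C9, O7 and the old carbonyl oxygen. What remains to ask is how high the barrier to this split stands.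

Each number in a solvent rests on single points at the gas-phase geometries, in electronic energy at B3LYP-D3(BJ)/def2-SVP, and is set against the gas phase; the barrier is counted from the minimum at the reactant end of the path; up to 0.5 kcal/mol counts as about the same. The calculation gives a barrier of 40.3 kcal/mol in the gas phase for this split of the ring into two molecules. With the conductor-like model, acetonitrile lowers the barrier by 1.2 kcal/mol; toluene lowers it by 0.6 kcal/mol. With SMD, acetonitrile lowers the barrier by 1.0 kcal/mol; toluene lowers it by 0.3 kcal/mol: the second counts as about the same as in the gas phase. Which of the two continuum models is used, the conductor-like one or SMD, moves the barrier by no more than 0.5 kcal/mol for either solvent. The charges are IAO charges. The labelled atoms are C1, the ring carbon with the side chain, C3, the ring methylene, O7, the ring oxygen, and C9, the carbonyl carbon; at them C1-C9 and C3-O7 break, and C1-C3 and O7-C9 rise to double bonds. Signs aside, the labelled atoms bear 0.23 e more charge at the transition state than at the reactant end of the path. In every 100 steps computed alike whose labelled atoms bear over 0.10 e more charge, signs aside, at the transition state, acetonitrile in the conductor-like model lowers the barrier in 64, raises it in 16 and leaves it about the same in 20: this step belongs to the 64 with the lower barrier; in SMD acetonitrile lowers this step's barrier.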